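I start with the ring of atoms in which the bonds change, and I read it off the drawn step: `C[c:2]1o[c:6](C)[cH:1][cH:4]1.C/[N:9]=[CH:5]/c1ccoc1>>C[C@:2]12O[C@:6](C)([CH:1]=[CH:4]1)[N:9](C)[C@H:5]2c1ccoc1`. At the saddle point the reacting atoms form a ring of six: C2, C4, C1, C6, N9 and C5. The saddle point is exo.

I walk round that ring. C2 and C6 are the two ring carbons that carry methyl groups, one on each side of the ring oxygen. C5 is the imine carbon and N9 is the imine nitrogen with its methyl group. Two bonds form: C2-C5 and C6-N9. C4-C1 rises to a double bond. C2-C4, C1-C6 and C5-N9 each drop to a single bond. The ring oxygen ends up as a bridge between C2 and C6.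

The step drawn here, read from left to right, is a hetero-Diels-Alder reaction of a diene with a heterodienophile.

I have the saddle point and the minima on both sides as optimised at B3LYP-D3(BJ)/def2-SVP, in gas phase. Every other level is a single point on those geometries. So I ask two things. How high is the barrier at each level? And where does the product lie at each level?

Unless something else is named, barriers are counted from the separated molecules and given in electronic energy, in the gas phase, at B3LYP-D3(BJ)/def2-SVP. I begin at the geometry's own level, with a 24.4 kcal/mol barrier in electronic energy above the separated molecules at B3LYP-D3(BJ)/def2-SVP in the gas phase. I take the dispersion term away and find a 36.8 kcal/mol barrier in electronic energy above the separated molecules at B3LYP/def2-SVP//B3LYP-D3(BJ)/def2-SVP in the gas phase. Back with the dispersion term, I turn to another basis set and read a 24.9 kcal/mol barrier in electronic energy above the separated molecules at B3LYP-D3(BJ)/6-31G(d)//B3LYP-D3(BJ)/def2-SVP in the gas phase. I keep that basis set for the next single point, which brings a 24.6 kcal/mol barrier in electronic energy above the separated molecules at M06-2X/6-31G(d)//B3LYP-D3(BJ)/def2-SVP in the gas phase. Two single points remain. The first gives a 25.6 kcal/mol barrier in electronic energy above the separated molecules at ωB97X-D/def2-SVP//B3LYP-D3(BJ)/def2-SVP in the gas phase. The second gives a 30.5 kcal/mol barrier in electronic energy above the separated molecules at ωB97X-D/def2-TZVP//B3LYP-D3(BJ)/def2-SVP in the gas phase.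

Now the far end of the step. I go through the levels in the same order. The geometry's own level has a reaction energy of 2.3 kcal/mol in electronic energy between the separate, relaxed molecules of the two sides at B3LYP-D3(BJ)/def2-SVP in the gas phase. Next I note a reaction energy of 14.4 kcal/mol in electronic energy between the separate, relaxed molecules of the two sides at B3LYP/def2-SVP//B3LYP-D3(BJ)/def2-SVP in the gas phase. Then comes a reaction energy of 2.5 kcal/mol in electronic energy between the separate, relaxed molecules of the two sides at B3LYP-D3(BJ)/6-31G(d)//B3LYP-D3(BJ)/def2-SVP in the gas phase. After it I write down a reaction energy of -3.1 kcal/mol in electronic energy between the separate, relaxed molecules of the two sides at M06-2X/6-31G(d)//B3LYP-D3(BJ)/def2-SVP in the gas phase. The pair that remains starts with a reaction energy of -4.5 kcal/mol in electronic energy between the separate, relaxed molecules of the two sides at ωB97X-D/def2-SVP//B3LYP-D3(BJ)/def2-SVP in the gas phase. It ends with a reaction energy of 0.9 kcal/mol in electronic energy between the separate, relaxed molecules of the two sides at ωB97X-D/def2-TZVP//B3LYP-D3(BJ)/def2-SVP in the gas phase.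

Now I set each barrier against the geometry's own level, in that order again. The dispersion term comes first. At B3LYP-D3(BJ)/def2-SVP, in electronic energy, the D3(BJ) dispersion term lowers the barrier, counted from the separated molecules, by 12.4 kcal/mol. I move on to the change of basis set. Set against B3LYP-D3(BJ)/def2-SVP, B3LYP-D3(BJ)/6-31G(d)//B3LYP-D3(BJ)/def2-SVP moves the barrier, counted from the separated molecules, by 0.5 kcal/mol: the two values count as about the same; both barriers are in electronic energy in the gas phase. I take the next single point. Set against B3LYP-D3(BJ)/def2-SVP, M06-2X/6-31G(d)//B3LYP-D3(BJ)/def2-SVP moves the barrier, counted from the separated molecules, by 0.2 kcal/mol: the two values count as about the same; both barriers are in electronic energy in the gas phase. I turn to the pair that remains. Set against B3LYP-D3(BJ)/def2-SVP, ωB97X-D/def2-SVP//B3LYP-D3(BJ)/def2-SVP raises the barrier, counted from the separated molecules, by 1.2 kcal/mol; both barriers are in electronic energy in the gas phase. I finish with its partner. Set against B3LYP-D3(BJ)/def2-SVP, ωB97X-D/def2-TZVP//B3LYP-D3(BJ)/def2-SVP raises the barrier, counted from the separated molecules, by 6.1 kcal/mol; both barriers are in electronic energy in the gas phase. Outside that comparison, ωB97M-V/def2-TZVP, which benchmarks usually find more accurate, gives this step a barrier of 27.3 kcal/mol and a reaction energy of -2.9 kcal/mol on the same geometries. Whether the step is uphill or downhill therefore depends on the level.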